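Groups first. In `C[Si](C)(C)[C:2]#[N+:4][O-:9].C[C:6]#[C:1]Br>>C[Si](C)(C)[c:2]1[n:4][o:9][c:6](C)[c:1]1Br` the trimethylsilyl group sits on C2, which is bonded to N4, and N4 in turn carries O9. N4 has a formal plus charge and O9 a formal minus. On the other partner, bromine sits on C1 and a methyl group on C6. As drawn, from left to right, this step is a 1,3-dipolar cycloaddition of a nitrile oxide to an alkyne. Reading across the arrow, two bonds form: C2-C1 and O9-C6. All three groups stay where they were, and the drawn product is a ring of five atoms, with C1 between C2 and C6.

The forecaster reasoned that trading pi bonds for sigma bonds should carry the step downhill. It reasoned that the new aromatic ring would add to that gain. The forecaster thought the trimethylsilyl group next to bromine would trim the gain slightly. For the barrier, the forecaster assumed that nitrile oxides should be reactive dipoles toward alkynes. It judged that the silyl group on C2 would make the dipole less electrophilic. Bromine on C1 should raise the electrophilicity of the alkyne and also hinder the approach of the silyl end. The methyl group on C6 should slow things slightly. The barrier should then sit a bit above the lowest ones expected for small nitrile oxides with activated alkynes.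

One convention before any energy: unless the sentence names something else, read every energy as electronic energy at ωB97M-V/def2-TZVP on geometries from B3LYP-D3(BJ)/def2-SVP in the gas phase and every barrier as measured from the separated molecules. For this saddle point the calculation gives a 20.3 kcal/mol barrier in electronic energy above the separated molecules at ωB97M-V/def2-TZVP//B3LYP-D3(BJ)/def2-SVP in the gas phase. The blind forecast of 15.0 kcal/mol for the barrier in electronic energy above the separated molecules at ωB97M-V/def2-TZVP//B3LYP-D3(BJ)/def2-SVP in the gas phase lies 5.3 kcal/mol under the calculated value.

Next, the level of theory. With the saddle point and the minima on both sides kept as optimised at B3LYP-D3(BJ)/def2-SVP, the barrier in electronic energy above the separated molecules in the gas phase comes to 15.4 kcal/mol at B3LYP-D3(BJ)/def2-SVP, 14.1 kcal/mol at B3LYP-D3(BJ)/6-31G(d), 18.3 kcal/mol at B3LYP-D3(BJ)/def2-TZVP and 20.3 kcal/mol at ωB97M-V/def2-TZVP. Shift by shift, set against B3LYP-D3(BJ)/def2-SVP, B3LYP-D3(BJ)/6-31G(d)//B3LYP-D3(BJ)/def2-SVP lowers the barrier, counted from the separated molecules, by 1.3 kcal/mol; both barriers are in electronic energy in the gas phase. In the same comparison, set against B3LYP-D3(BJ)/def2-SVP, B3LYP-D3(BJ)/def2-TZVP//B3LYP-D3(BJ)/def2-SVP raises the barrier, counted from the separated molecules, by 2.9 kcal/mol; both barriers are in electronic energy in the gas phase.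

Last, where the step leads, which is `Cc1onc([Si](C)(C)C)c1Br`. The path ends on a reaction energy that comes to -69.9 kcal/mol in electronic energy between the minima at the two ends of the path at ωB97M-V/def2-TZVP//B3LYP-D3(BJ)/def2-SVP in the gas phase. The same minima show a reaction energy that comes to -65.3 kcal/mol in electronic energy between the minima at the two ends of the path at B3LYP-D3(BJ)/def2-SVP in the gas phase. The step also has a reaction energy that comes to -74.2 kcal/mol in electronic energy between the separate, relaxed molecules of the two sides at ωB97M-V/def2-TZVP//B3LYP-D3(BJ)/def2-SVP in the gas phase. The blind forecast of -64.0 kcal/mol for the reaction energy in electronic energy between the separate, relaxed molecules of the two sides at ωB97M-V/def2-TZVP//B3LYP-D3(BJ)/def2-SVP in the gas phase lies 10.2 kcal/mol over the calculated value.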